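How high is the barrier when the saturated ring of this molecule moves? The drawing answers in outline: `COc1cccc(-c2c(C)n(Cc3c(F)cccc3F)c(=O)n(C[C@H:6](N)[CH:7]3[CH2:1][CH2:4][O:5][CH2:2][CH2:3]3)c2=O)c1F`. The moving part is the ring C3-C2-O5-C4-C1-C7, which holds O5 as its only oxygen and carries C6 on C7, directly across from O5. From C6 hang an amine and a methylene that leads to a nitrogen of the pyrimidinedione ring, and that ring bears a difluorobenzyl group and a fluorinated methoxyphenyl group. The motion is a tetrahydropyran ring moving out of its chair. The two minima are a chair and a twist-boat, and in the chair, C6 on C7 is equatorial. Behind both energies and geometries stands OrbMol v2, which is a neural network potential.

The forecaster began from the all-carbon parent ring and reasoned that replacing a methylene with O5 removed some eclipsing of hydrogens, while the shorter carbon-oxygen bonds tightened the ring, and judged that these effects roughly cancelled. The forecaster then considered the bulky group on C7 and decided that C6 could take a pseudo-equatorial site in the twist-boat, adding little direct strain. Its gauche relationships with C1 and C3 were thought to shift a little, adding a trifle at the half-chair-like crossing, where eclipsing develops around C7. The forecaster took the distant aryl groups simply to follow along. The amine on C6 was pictured leaning towards O5 in the boat-like form, gaining a weak contact that eased the end state but did little at the barrier. The forecaster therefore committed to a normal ring-flip barrier and a slightly lowered twist-boat energy.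

The potential stands in for ωB97M-V in def2-TZVPD. The ring's puckering amplitude moves from 0.56 Å through 0.60 Å in the transition structure to 0.79 Å. Counting starts at the starting form, in gas-phase electronic energy. The calculation shows a barrier of 10.0 kcal/mol. The path was followed from one starting conformer. On the barrier the forecaster named 10.6 kcal/mol, which is 0.6 kcal/mol too high. Counted from the start, the final form is 5.0 kcal/mol higher. The guess of 5.6 kcal/mol for the end minus the start ended up 0.6 kcal/mol too high. The profile closes with 5.0 kcal/mol for the reverse step. The opposite chair lies beyond this step and was left out.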